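Describe how the step `C[C:8]([CH3:4])=[CH:5][CH-:6][N+:10]#[C:1]C(F)F>>C[C:8](=[CH2:4])/[CH:5]=[CH:6]\[N:10]=[CH:1]\C(F)F` runs from its reactant end to its product end, and say how high its barrier stands.

H4-C1 forms and H4-C4 breaks. So H4 moves from C4, one of the two methyl carbons on C8, to C1, the nitrile carbon that bears the difluoromethyl group. For everything that follows on bonds, the bond orders are of Wiberg's kind, in the IAO basis and the charges are IAO charges.

Along the chain that joins C4 to C1 stand C8, C5, C6 and N10, which makes six heavy atoms from one end of the chain to the other. In the reactant C8 and C5 share a double bond, C6 bears the formal negative charge, N10 bears the formal positive charge, and N10 and C1 share a triple bond. In the product the formal charges are gone and the chain carries three double bonds: between C4 and C8, between C5 and C6, and between N10 and C1. So C4-C8 rises to a double bond, C5-C6 rises to a double bond and C8-C5 drops to a single bond. C6-N10 is drawn single on both sides.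

As drawn, from left to right, this step is a [1,6] shift of hydrogen from a methyl group, cis to the dipole on the far carbon of the vinyl group, to the nitrile carbon of a C-vinyl nitrile ylide, giving a 2-azatriene.

The drawings name the bonds; heights and distances along the way come from the calculation. For the energies, unless something else is named, an energy here is an electronic energy at B3LYP-D3(BJ)/def2-SVP in the gas phase and a barrier is counted from the minimum at the reactant end of the path.

The atom to follow is H4, with its distances to C1 and C4. In the calculation, at 4% of the stretch of the path in which the bonds change, the electronic energy at B3LYP-D3(BJ)/def2-SVP in the gas phase is 6.3 kcal/mol above the minimum at the reactant end of the path, with H4-C1 at 2.07 Å (bond order 0.05), H4-C4 at 1.11 Å (0.89).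

Where does the transition state lie? The transition state lies at 58% of the stretch of the path in which the bonds change.

What are the distances from H4 to C1 and C4 at that point? At 58% of the stretch of the path in which the bonds change, the electronic energy at B3LYP-D3(BJ)/def2-SVP in the gas phase is 12.7 kcal/mol above the minimum at the reactant end of the path, with H4-C1 at 1.42 Å (bond order 0.39), H4-C4 at 1.30 Å (0.53).

How high is the barrier? The step has to pass a 12.7 kcal/mol barrier at B3LYP-D3(BJ)/def2-SVP in the gas phase, in electronic energy, above the minimum at the reactant end of the path. Beside it stands a 15.6 kcal/mol barrier at ωB97M-V/def2-TZVP//B3LYP-D3(BJ)/def2-SVP in the gas phase, in electronic energy, above the minimum at the reactant end of the path.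

How much of the change in bond order is done at the transition state? The two forming and breaking bonds have made 43% of their change in bond order at the transition state, on average: by that measure (under 40% early, over 60% late) it is central; where it lies on the way, in per cent of the stretch, is another measure.

The path has a single stage.

The closing view is again of H4, C1 and C4. At 100% of the stretch of the path in which the bonds change, the electronic energy at B3LYP-D3(BJ)/def2-SVP in the gas phase is 1.8 kcal/mol below the minimum at the reactant end of the path, with H4-C1 at 1.10 Å (bond order 0.86), H4-C4 at 2.00 Å (0.04).

The point at 100% of that stretch is not the path's end: its energy stands 14.2 kcal/mol above the minimum at the product end of the path. For the whole step, the calculation finds a reaction energy of -16.0 kcal/mol at B3LYP-D3(BJ)/def2-SVP in the gas phase, in electronic energy, between the minima at the two ends of the path.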